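The drawn reaction, `CC(C)C[C:4]([N-:3][N+:6]#[C:9]C)=[O:2]>>CC(C)C[c:4]1[n:3][n:6][c:9](C)[o:2]1`, carries one alkyl group at each of two reacting carbons: an isobutyl group, joined through its methylene carbon, on C4, and a methyl group on C9. The step drawn here, read from left to right, is a ring closure of an N-acyl nitrile imine to a 1,3,4-oxadiazole.

In the reactant C4 is a carbonyl carbon: it holds O2 by a double bond, N3 by a single bond and the methylene carbon of the isobutyl group by a single bond. N3 carries the formal negative charge and is joined by a single bond to N6, which carries the formal positive charge. N6 is tied to C9 by a triple bond, and C9 has the methyl group as its one other neighbour. The two formal charges cancel, and the molecule is neutral overall. Read along the backbone, the atoms run O2, C4, N3, N6, C9, an open chain of five atoms whose two ends are O2 and C9. Those two ends are the atoms that join. C9-O2 is the one bond that forms, and no bond breaks as drawn. Three bonds change their drawn order. C4-O2 drops to a single bond, N3-C4 rises to a double bond, and C9-N6 goes from triple to double in a drawing with localised bonds. The link between the two nitrogens is single on both sides of the arrow. The product is a neutral five-membered ring in which O2 now bridges C4 and C9, each of which still bears its alkyl group.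

Barriers from the reactant at its lowest located minimum, in electronic energy, in the gas phase, on geometries optimised at B3LYP-D3(BJ)/def2-SVP. From B3LYP/def2-SVP to B3LYP-D3(BJ)/def2-SVP this step's barrier goes from 7.5 kcal/mol to 6.5 kcal/mol: by -1.0 kcal/mol. The 49 steps of its class computed alike show -1.2 kcal/mol in the median for that change, eight of ten between -1.3 kcal/mol and -0.9 kcal/mol: this step lies inside that span. What to allow for on a next step of this class computed alike: 0.3 kcal/mol around the barrier at B3LYP/def2-SVP with the class's median added, as in eight of ten or more of these steps. On this step itself 7.5 kcal/mol with the median added gives 6.3 kcal/mol, 0.2 kcal/mol from the 6.5 kcal/mol at B3LYP-D3(BJ)/def2-SVP: within that allowance; without the median added the miss is 1.0 kcal/mol; this step is one of the 49 steps counted.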